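Notes to self, reading the groups at the reacting atoms straight off the drawing: `COC(=O)[C:9]1=[CH:5][C@H:8]2[C@H](C)[C@@H](C=O)[C@@H:2]1[O:4][C:6]2=O>>COC(=O)[C:9]1=[CH:2][C@H](C=O)[C@@H](C)[CH:8]=[CH:5]1.O=[C:6]=[O:4]`. The step drawn here, read from left to right, is a retro-Diels-Alder loss of carbon dioxide from the bicyclic adduct of a 2-pyrone and an alkene.

C9 carries the methyl ester group and is double-bonded to C5, which bears one hydrogen. C8 and C2 are the two bridgehead carbons of the reactant, each with one hydrogen. Next to C8 stands a ring carbon with a methyl group; next to C2 stands a ring carbon with an aldehyde group, and these two substituted carbons are bonded to each other. Three links join the bridgeheads: the pair C5 and C9, the pair of substituted carbons, and a lactone unit. In that unit C8 is bonded to the carbonyl carbon C6, C6 to the ring oxygen O4, and O4 to C2. The product side has two molecules. One is carbon dioxide, made of C6, O4 and the carbonyl oxygen of the lactone. The other is a cyclohexadiene: a six-membered carbon ring with two double bonds, carrying the ester, aldehyde and methyl groups. C8-C6 breaks, and C2-O4 breaks. C8-C5 rises to a double bond, and C9-C2 rises to a double bond. C5-C9 drops to a single bond. O4-C6 rises to a double bond in the carbon dioxide.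

The energies are electronic, in the gas phase; the geometries come from B3LYP-D3(BJ)/def2-SVP and stay the same at both levels; reaction energies are differences between the separate, relaxed molecules of the two sides. The reaction energy of this step is -1.3 kcal/mol at B3LYP-D3(BJ)/def2-SVP, -7.9 kcal/mol at B3LYP-D3(BJ)/def2-TZVP: a shift of -6.6 kcal/mol. For this class (384 counted steps), the same change of level shifts the reaction energy by -6.7 kcal/mol in the median, by -7.5 kcal/mol to -6.2 kcal/mol in eight of ten; this step is among those counted and lies inside that span. For a further step in this class, take 6.7 kcal/mol off the value at B3LYP-D3(BJ)/def2-SVP, and the result estimates its reaction energy at B3LYP-D3(BJ)/def2-TZVP, allowing 0.8 kcal/mol, that span's farthest reach from its median; such a margin covers the move from one level to the other and says nothing of the error left at the second. Worked on this step, -1.3 kcal/mol less 6.7 kcal/mol makes -8.0 kcal/mol; at B3LYP-D3(BJ)/def2-TZVP the calculation gives -7.9 kcal/mol, a gap of 0.1 kcal/mol, inside the margin.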